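The forecaster thought at once of a single carbon spanning a ring when it saw this reaction: `N#CC[N+:5]#[C-:10].CS[c:3]1[n:7][n:11][c:8](SC)[n:4][n:6]1>>CS[C@:3]12[C:10](=[N:5]CC#N)[C@:8](SC)([N:11]=[N:7]1)[N:4]=[N:6]2`. As drawn, from left to right, this step is a [4+1] cycloaddition of an isocyanide to a 1,2,4,5-tetrazine. Partner A is `[C-:10]#[N+:5]CC#N`, which bears N5 and C10, and partner B is `CS[c:3]1[n:7][n:11][c:8](SC)[n:4][n:6]1`, which bears C3, N4, N6, N7, C8 and N11.

Partner B is a ring of six atoms. C3 and C8 stand opposite each other in it, and each bears a methylthio group. C10 is the terminal carbon of partner A, and N5 carries the cyanomethyl group. Two bonds form, C10-C3 and C10-C8.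

How would the two new bonds share the work? The forecaster pictured C10 using its lone pair on the ring and its empty orbital to accept density from the ring. The forecaster reasoned that nothing favoured one ring carbon over the other. It expected both new bonds to form in a synchronous way and to be equal in length at the transition state.

What would set the barrier? The forecaster argued that the methylthio groups would make the ring less electron-poor and that the cyanomethyl group would weaken the donation from the isocyanide. Both effects should raise the barrier. The forecaster expected the gain of two sigma bonds and an imine double bond to keep the barrier in check.

And the look of the transition state? The forecaster reasoned that the bridged bicycle would push it later than in a flat cycloaddition. The forecaster pictured the ring carbons only beginning to pyramidalize at that point. It judged the transition state central.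

The calculation locates a saddle point with a single imaginary frequency of 339i cm-1. Along the path the bonds change in one stage.

How high is the climb? The setting, unless another is named: electronic energy, ωB97M-V/def2-TZVP//B3LYP-D3(BJ)/def2-SVP, the gas phase, with a barrier measured from the complex of the two partners. One set of structures, the saddle point and the minima on both sides as optimised at B3LYP-D3(BJ)/def2-SVP, gives a barrier in electronic energy above the complex of the two partners in the gas phase of 28.4 kcal/mol at B3LYP-D3(BJ)/def2-SVP, 26.5 kcal/mol at B3LYP-D3(BJ)/6-31G(d), 28.5 kcal/mol at ωB97X-D/def2-SVP, 29.5 kcal/mol at ωB97X-D/def2-TZVP and 28.3 kcal/mol at ωB97M-V/def2-TZVP. The blind forecast of 22.0 kcal/mol for the barrier in electronic energy above the complex of the two partners at ωB97M-V/def2-TZVP//B3LYP-D3(BJ)/def2-SVP in the gas phase lies 6.3 kcal/mol under the calculated value.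

How far apart do the atoms stand at the saddle point? The optimised structure has a C10-C3 distance of 2.09 Å at the transition state. The forecast of 2.25 Å for C10-C3 is 0.16 Å longer than the calculated value. Its partner across the ring shows a C10-C8 distance of 1.91 Å. The forecast of 2.25 Å for C10-C8 is 0.34 Å longer than the calculated value. The product has a C10-C3 distance of 1.56 Å at the product end of the path and a C10-C8 distance of 1.57 Å.

Which stretch carries the motion across the saddle point? C10-C3 makes up 31% of the stretching of the two forming bonds in the imaginary mode, and C10-C8 makes up 69% of the stretching of the two forming bonds in the imaginary mode.

What does it cost to bring the partners into this shape? The electronic distortion energy of partner A at B3LYP-D3(BJ)/def2-SVP in the gas phase, 1.5 kcal/mol, is smaller than that of partner B, 30.5 kcal/mol. Once distorted, the two partners meet with an electronic interaction energy of -14.7 kcal/mol between the two distorted partners at the transition state at B3LYP-D3(BJ)/def2-SVP in the gas phase.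

What do the frontier orbitals offer? The gap from the HOMO of partner A to the LUMO of partner B at B3LYP-D3(BJ)/def2-SVP, 5.9 eV, and the gap from the HOMO of partner B to the LUMO of partner A at B3LYP-D3(BJ)/def2-SVP, 5.8 eV, are about the same.

Charges are IAO charges and bond orders are Wiberg bond orders in the IAO basis, at B3LYP-D3(BJ)/def2-SVP. Where does the charge go? Partner A has given up 0.17 e of charge at the transition state, and partner B has taken up 0.17 e of charge at the transition state.

Where on the path does the saddle point stand? The two new bonds carry a C10-C3 bond order of 0.34 at the transition state and a C10-C8 bond order of 0.46. Inside the ring the computed structure has an N6-N4 bond order of 1.61 and an N11-N7 bond order of 1.61. C10-C3 has made 40% of its change in bond order, and C10-C8 has made 54% of its change in bond order. On average the two forming bonds stand at 47% of their change in bond order. The blind forecast that the transition state would be central holds: the saddle point is central.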